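Read along the chain of the bromo member, `C[C:3]([CH3:4])=[CH:2]/[CH:9]=[N:8]/c1cccc(Br)c1>>C[C:3](=[CH2:4])/[CH:2]=[CH:9]\[NH:8]c1cccc(Br)c1`: C4 is a methyl carbon on C3, which also carries a second methyl group. C3 is joined by a double bond to C2, C2 carries C9, and C9 is joined by a double bond to N8. N8 bears the aryl ring, and a bromine stands on that ring meta to the carbon bonded to N8. The second member, `CC(C)=C/C=N/c1cccc(C(F)F)c1`, has the difluoromethyl group at that ring position in place of the bromine.

What has to happen in the chain? H4 leaves C4 and moves to N8: H4-C4 breaks and H4-N8 forms. In the drawn product C4-C3 and C2-C9 are double bonds, while C3-C2 and C9-N8 are single bonds. The varied group stands on no atom that gains or loses a bond, and on no neighbour of one. It sits out on the ring, two ring bonds away from the carbon bonded to N8.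

What might so distant a change do to the barrier? The forecaster reasoned that N8 would accept a hydrogen becoming protic, so that a more basic nitrogen would lower the barrier. The forecaster argued that both groups would act inductively through the ring, with no direct channel to the nitrogen lone pair from the meta position. It thought that the bromine would also donate weakly into the ring, while the difluoromethyl group would offer no such compensation. Such meta effects on a remote lone pair should be small, and the charge developed at N8 should stay modest as well. The forecaster expected nearly identical barriers, with the bromo member very slightly lower because its N8 would stay marginally richer.

Now the barriers themselves. The setting, unless another is named: electronic energy, ωB97M-V/def2-TZVP//B3LYP-D3(BJ)/def2-SVP, the gas phase, with a barrier measured from the reactant at its lowest located minimum. The blind forecast that the two barriers would come out about the same does not hold: the barrier in electronic energy above the reactant at its lowest located minimum at ωB97M-V/def2-TZVP//B3LYP-D3(BJ)/def2-SVP in the gas phase for the difluoromethyl member, 29.0 kcal/mol, is lower than that for the bromo member, 30.8 kcal/mol. Set side by side, the barrier in electronic energy above the reactant at its lowest located minimum at ωB97M-V/def2-TZVP//B3LYP-D3(BJ)/def2-SVP in the gas phase of the bromo member lies 1.8 kcal/mol above that of the difluoromethyl member. On the width of that gap, the blind forecast of 0.3 kcal/mol for the gap between the two barriers in electronic energy above the reactant at its lowest located minimum at ωB97M-V/def2-TZVP//B3LYP-D3(BJ)/def2-SVP in the gas phase came out 1.5 kcal/mol too small.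

What can be read at the two transition states? Charges are IAO charges and bond orders are Wiberg bond orders in the IAO basis, at B3LYP-D3(BJ)/def2-SVP. The varied group hangs on the ring that N8 carries. The bonds to ask about are the two at H4. H4-C4 and H4-N8 are about equally far along at the transition state of the bromo member, and at the transition state of the difluoromethyl member, H4-C4 and H4-N8 are about equally far along.

Where on the path does each transition state stand? The transition state is central in both members.

What of the charges on the reacting atoms and the evenness of the bond changes? The two members are about the same in the mean share of their change in bond order that the two forming and breaking bonds have made, the charge on H4, the charge on C4, the charge on N8 and the synchronicity, all at the transition state.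

Where does the step end? The drawn product of each member holds the new N-H bond and a methylene end at C4. The reaction energy in electronic energy between the reactant and the product, each at its lowest located minimum at ωB97M-V/def2-TZVP//B3LYP-D3(BJ)/def2-SVP in the gas phase for the difluoromethyl member, 3.9 kcal/mol, and that for the bromo member, 4.2 kcal/mol, are about the same.

And with the method that gave the geometries, what do the two barriers come to? The barrier in electronic energy above the reactant at its lowest located minimum at B3LYP-D3(BJ)/def2-SVP in the gas phase for the difluoromethyl member, 25.5 kcal/mol, and that for the bromo member, 26.4 kcal/mol, are about the same.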